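What path does the step `[H]/[N:8]=[C:7](\N)[C:6]1(C)[N:3]=[N:5]1>>C[c:6]1[n:5][n:3][nH:8][c:7]1N` follow, how high is its barrier, and in what order do its bonds change?

C6 carries a methyl group, the ring nitrogens N3 and N5, and C7. C7 carries an amino group and the imine nitrogen N8, which bears a hydrogen. N3 and N5 are joined by a double bond as drawn. N8 stands two bonds from C6 and three from N3. The drawn reactant holds a three-membered ring, and the drawn product holds a five-membered ring with a methyl group and an amino group on it. In the product the ring runs through N8, N3, N5, C6 and C7, so N8-N3 forms and C6-N3 breaks. The four bonds N8-C7, C7-C6, C6-N5 and N3-N5 stay in place and change in order only.

From these structures the forecaster reasoned that the opening of the small ring would lead the reaction. The forecaster argued that the lone pair on N8 could not reach N3 until N3 had swung away from C6. C6-N3 should therefore break first. N8-N3 was expected to form mostly beyond the saddle point, on a path of two distinct stages. The forecaster judged that the step should be strongly downhill, and that the transition state should therefore come early. That saddle point should look like the reactant with C6-N3 stretched. The forecaster thought that opening such a ring would be costly. It reasoned that help from N8 and the gain of the product ring should lower the barrier somewhat.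

The two bonds to follow along the path are N8-N3 and C6-N3. The level is B3LYP-D3(BJ)/def2-SVP in the gas phase and the energies are given in electronic energy, unless something else is named; a barrier is counted from the minimum at the reactant end of the path. By bond order is meant the Wiberg bond order in the IAO basis, by charge the IAO charge. In the calculation, at 2% of the stretch of the path in which the bonds change the electronic energy at B3LYP-D3(BJ)/def2-SVP in the gas phase is 22.8 kcal/mol above the minimum at the reactant end of the path, with N8-N3 at 2.10 Å (bond order 0.15), C6-N3 at 1.49 Å (0.92).

Which of N8-N3 and C6-N3 changes first along the path? The blind forecast that C6-N3 would change before N8-N3 along the path does not hold: along the path N8-N3 changes before C6-N3. For the two bonds separately, N8-N3 reaches half of its change at 39% of the stretch of the path in which the bonds change, and C6-N3 reaches half of its change at 82% of that stretch.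

Where does the transition state lie on that stretch? The transition state comes at 82% of that stretch. Concerning its position by bond order, the blind forecast that the transition state would be early does not hold: the two forming and breaking bonds have made 67% of their change in bond order at the transition state, on average: by that measure (under 40% early, over 60% late) it is late; where it lies on the way, in per cent of the stretch, is another measure.

How high does the path climb? The calculation gives a barrier in electronic energy above the minimum at the reactant end of the path at ωB97M-V/def2-TZVP//B3LYP-D3(BJ)/def2-SVP in the gas phase that comes to 96.1 kcal/mol. The path itself has a barrier in electronic energy above the minimum at the reactant end of the path at B3LYP-D3(BJ)/def2-SVP in the gas phase that comes to 92.7 kcal/mol. The blind forecast of 27.0 kcal/mol for the barrier in electronic energy above the minimum at the reactant end of the path at B3LYP-D3(BJ)/def2-SVP in the gas phase lies 65.7 kcal/mol under the calculated value. As for the shape of the path, the blind forecast that the path would run in two stages does not hold: the path has a single stage.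

Then, for N8-N3 and C6-N3, at 98% of the stretch of the path in which the bonds change the electronic energy at B3LYP-D3(BJ)/def2-SVP in the gas phase is 80.4 kcal/mol above the minimum at the reactant end of the path, with N8-N3 at 1.37 Å (bond order 1.15), C6-N3 at 1.98 Å (0.15). The point at 98% of that stretch is not the path's end: its energy stands 110.6 kcal/mol above the minimum at the product end of the path. The step comes with a reaction energy of -30.2 kcal/mol in electronic energy between the minima at the two ends of the path at B3LYP-D3(BJ)/def2-SVP in the gas phase.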